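The drawing to work from is `C[CH2:5][O:8]/[C:2](N)=[N:1]/N>>C[CH2:5][N:1](N)[C:2](N)=[O:8]`. A carbon-nitrogen bond forms, a carbon-oxygen bond breaks, a carbon-oxygen single bond becomes a double bond and a carbon-nitrogen double bond becomes a single bond: this step and the other members of its class, steps that start from one molecule, taken from two public data sets and computed anew, share this pattern of bonds. The sorting looks at the changing bonds and at which of them share an atom, at nothing beyond in the molecule; the members hold up to 9 non-hydrogen atoms.

The bond to make is C5-N1 and the bond to break is C5-O8. In the same step, C2-O8 rises to a double bond and C2-N1 drops to a single bond. The starting molecule has C2 at its centre, a carbon with three neighbours: O8 on a single bond, N1 on a double bond and an amino group on a single bond. O8 carries the ethyl group, and C5 is the methylene carbon of that ethyl group, bonded to O8 and to a methyl group. N1 has two neighbours, C2 and a second amino group, and it bears no hydrogen. Neither molecule as drawn carries a formal charge. At the saddle point the reacting atoms C5, O8, C2 and N1 form a ring of four atoms. In the product, N1 bears the ethyl group through C5, beside its amino group and C2, and C2 is a carbonyl carbon, double-bonded to O8.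

One level throughout, B3LYP-D3(BJ)/def2-SVP, gas phase, geometries and harmonic frequencies included; in this class one molecule passes through the saddle point; each barrier is taken from the minimum at the reactant end of the path. No vibration is ever at rest; what all of them keep at absolute zero is the zero-point energy, and its change enters the barrier. This step's barrier goes from 48.8 kcal/mol in electronic energy to 46.5 kcal/mol with zero-point energy: by -2.3 kcal/mol. The class is counted over 46 steps: their median correction is -2.1 kcal/mol, and four in five of them fall between -3.1 kcal/mol and -1.1 kcal/mol; the step told here lies inside that range. An estimate for a further step of the class: its electronic barrier with 2.1 kcal/mol taken off, give or take 1.0 kcal/mol; at least four counted steps in five bear that out. Tried on this step: 48.8 kcal/mol with 2.1 kcal/mol taken off comes to 46.7 kcal/mol; the calculation gives 46.5 kcal/mol: 0.2 kcal/mol off, inside the margin.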